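`Cl[C:8]#[N+:4][O-:1].C[C:5]1=[CH:2]CCCC1=O`

Five atoms make up the ring in which the bonds change: C8, N4 and O1 of `[O-:1][N+:4]#[C:8]Cl`, and C2 and C5 of the alkene partner. C8-C5 and O1-C2 are the two new bonds. C5-C2 drops to a single bond in the same step, and C8-N4, drawn as a triple bond in the reactant, is drawn as a double bond in the product. The alkene belongs to a six-membered ring ketone. C5 is joined to the carbonyl carbon, and C2 carries a hydrogen.

Two reactions of this kind form a pair. The methyl member starts from `C[C:5]1=[CH:2]CCCC1=O`, the fluoro member from `O=C1CCC[CH:2]=[C:5]1F`, and both take the same chlorine-bearing partner. The one change is the group on C5, methyl in one member and fluorine in the other. It stands directly on an atom that gains a bond, and C2 lies next to it. What does this exchange do to the barrier? Do the two new bonds respond to it in different ways? Where does the step end in each member?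

What follows is electronic energy at ωB97M-V/def2-TZVP on geometries from B3LYP-D3(BJ)/def2-SVP in the gas phase wherever nothing else is named, with each barrier counted from the separated molecules. For the step as a whole, from the methyl member to the fluoro member the barrier in electronic energy above the separated molecules at ωB97M-V/def2-TZVP//B3LYP-D3(BJ)/def2-SVP in the gas phase goes up by 1.2 kcal/mol, from 7.5 kcal/mol to 8.7 kcal/mol.

Now the transition state of each member. In the calculation, the transition state is early in both members. By bond order is meant the Wiberg bond order in the IAO basis, at B3LYP-D3(BJ)/def2-SVP. The bond to look at next is C8-C5, which ends on the carbon that bears the methyl or fluoro group. How far has it come in each member? Then comes O1-C2, one atom away from the group, closing on the carbon that bears the hydrogen. How far has that bond come, and how evenly do the two new bonds share the change? The two members are about the same in the mean share of their change in bond order that the two forming bonds have made, the share of its change in bond order that C8-C5 has made, the share of its change in bond order that O1-C2 has made and the synchronicity, all at the transition state.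

The remaining question concerns the end of the step. The products are `C[C@:5]12C(=O)CCC[C@H:2]1[O:1][N:4]=[C:8]2Cl` and `O=C1CCC[C@H:2]2[O:1][N:4]=[C:8](Cl)[C@@:5]12F`, in which the new ring shares C5-C2 with the carbocycle, chlorine stays on C8 and the varied group stays on C5. For the energy of the whole step, the reaction energy in electronic energy between the separate, relaxed molecules of the two sides at ωB97M-V/def2-TZVP//B3LYP-D3(BJ)/def2-SVP in the gas phase for the fluoro member, -55.0 kcal/mol, is higher than that for the methyl member, -56.2 kcal/mol.

The barriers also have a second reading, on the geometries' own terms: the barrier in electronic energy above the separated molecules at B3LYP-D3(BJ)/def2-SVP in the gas phase for the fluoro member, 4.3 kcal/mol, is higher than that for the methyl member, 2.7 kcal/mol.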